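Here is the problem as it is set. We have the reaction `C[C@@H:4]1[O:8][CH2:3][C@H:1](C)[CH2:9]1>>C[CH2:4]/[CH:9]=[CH:1]/C.[O:8]=[CH2:3]`, in which one ring compound gives a pentene and formaldehyde. We ask how high the barrier stands and what kind of transition state this is, in the following convention. The data set of Grambow, Pattanaik and Green reports no path followed down from this saddle point; it checked that the motion of the imaginary mode fits the bonds that change. The saddle point and the energies at ωB97X-D3/def2-TZVP are the set's: electronic energies in the gas phase, each side as the set optimised it, the molecules of a side together as one complex. Ours, at B3LYP-D3(BJ)/def2-SVP on the set's geometries, are the bond orders (Wiberg, IAO basis), the IAO charges and any energy named at that level.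

We read the structures before anything else. The reactant `C[C@H:1]1[CH2:3][O:8][C@@H:4](C)[CH2:9]1` is a saturated five-membered ring with one oxygen and two methyl groups. In the products the ring is gone. C1-C3 breaks and O8-C4 breaks, so O8 and C3 become the formaldehyde. C9-H9 breaks and C4-H9 forms, so the hydrogen sits on the neighbouring carbon. C1-C9 rises to a double bond, and C3-O8 rises to a double bond.

What would one say from the drawing alone? The forecaster reasoned that two sigma cleavages joined to a three-centre hydrogen shift have poor orbital support. It thought the methyl groups could give only a small stabilisation, so the barrier should lie near the strength of a carbon-carbon bond or above it. The forecaster argued that C4 needs an open site to take H9, so O8-C4 should be long at the saddle point. It expected C1-C3 to be stretched to a smaller degree, since the forecaster thought the double bond at C1 needs H9 gone from C9.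

Now the energies. The calculation gives a barrier of 92.4 kcal/mol above the reactant. On that height, the blind forecast of 98.0 kcal/mol for the barrier came out 5.6 kcal/mol too high. The two sides differ by a reaction energy that comes to 29.3 kcal/mol. For the way back we have a reverse barrier above the products' complex that comes to 63.0 kcal/mol.

Next the geometry of the saddle point, where the reacting atoms form a ring of six atoms. The optimised structure has 1.31 Å for C4-H9 and 1.36 Å for C9-H9 and 1.78 Å for C1-C3 and 2.33 Å for O8-C4 at the transition state. The forecast of 2.35 Å for O8-C4 came out 0.02 Å too long, which counts as a hit. For the carbon-carbon bond, the forecast of 1.90 Å for C1-C3 came out 0.12 Å too long, which counts as a hit.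

How far has each ring bond come? In bond order, O8-C4 stands at 77% of its change in bond order, and C1-C3 stands at 37% of its change in bond order. Over all of them, the four forming and breaking bonds have made 56% of their change in bond order on average.

The answer: a barrier of 92.4 kcal/mol above the reactant at ωB97X-D3/def2-TZVP; a central transition state.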